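Student: When diazomethane adds to a nitroalkene, where along the path do the two new bonds appear, and how high is the top?

Let us read the structures as drawn. One partner is `[CH2:6]=[N+:9]=[N-:1]`: a methylene end C6, a central nitrogen N9 that bears the formal positive charge, and a terminal nitrogen N1 that bears the formal negative charge. The other partner is `CC(C)/[CH:3]=[CH:8]/[N+](=O)[O-]`: a carbon-carbon double bond between C3 and C8. C3 carries an isopropyl group and one hydrogen. C8 carries the nitro group and one hydrogen. The product is `CC(C)[C@@H:3]1[N:1]=[N:9][CH2:6][C@H:8]1[N+](=O)[O-]`, a ring of five atoms that holds a nitrogen-nitrogen double bond, with the isopropyl group and the nitro group on neighbouring ring carbons.

Comparing the two sides tells us what must happen. C6-C8 forms, and this links the methylene end to the carbon that bears the nitro group. N1-C3 forms, and this links the terminal nitrogen to the carbon that bears the isopropyl group. C8-C3 drops to a single bond, and C6-N9 drops to a single bond. The reacting atoms C6, N9, N1, C3 and C8 close a ring of five atoms at the transition state.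

That leaves several things open. How many stages does the path have? Where on it does the transition state lie? At that place, which of the two new bonds has come further? How high is the barrier?

Two conventions are needed to follow the answers: by bond order is meant the Wiberg bond order in the IAO basis, by charge the IAO charge, and what follows is electronic energy at B3LYP-D3(BJ)/def2-SVP in the gas phase wherever nothing else is named, with each barrier counted from the complex of the two partners.

On the number of stages, the calculation finds that the path has a single stage. Now we walk along it from the reactant end, and the things to watch are the two gaps that have to close, one from the methylene carbon to the nitro-bearing carbon and one from the terminal nitrogen to the isopropyl-bearing carbon. 4% into the stretch of the path in which the bonds change, the electronic energy at B3LYP-D3(BJ)/def2-SVP in the gas phase stands at 7.0 kcal/mol above the complex of the two partners; C6-C8 is 2.73 Å long (bond order 0.05), N1-C3 is 2.59 Å long (0.07).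

Next, look for the top of the profile. In the computed path, the transition state comes at 43% of the stretch of the path in which the bonds change, and judged by how far the bond changes have come, the transition state is early. As for the two new bonds there, at the transition state, C6-C8 and N1-C3 are about equally far along.

A little beyond the top it is worth looking at the same two gaps again, with their bond orders. 50% into the stretch of the path in which the bonds change, the electronic energy at B3LYP-D3(BJ)/def2-SVP in the gas phase stands at 15.8 kcal/mol above the complex of the two partners; C6-C8 is 2.15 Å long (bond order 0.43), N1-C3 is 2.15 Å long (0.42).

Each new bond also has a midpoint of its own. C6-C8 reaches half of its change at 53% of the stretch of the path in which the bonds change, and N1-C3 reaches half of its change at 55% of that stretch.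

What remains is the height of the top itself. The path's own profile has a 16.4 kcal/mol barrier in electronic energy above the complex of the two partners at B3LYP-D3(BJ)/def2-SVP in the gas phase. A second energy evaluation on the same geometries yields an 18.1 kcal/mol barrier in electronic energy above the complex of the two partners at ωB97M-V/def2-TZVP//B3LYP-D3(BJ)/def2-SVP in the gas phase.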